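`CS[C:8](=[S:2])[O:3][C@H:7](C(=O)C(F)(F)F)[CH3:6]`

Notes for later. Start at C7: it carries the trifluoromethyl ketone group, the methyl carbon C6 and the oxygen O3. O3 links C7 to C8, and C8 holds the thiocarbonyl sulfur S2 plus a methylthio group. H6 is one of the three hydrogens on C6. The whole step as drawn is `CS[C:8](=[S:2])[O:3][C@H:7](C(=O)C(F)(F)F)[CH3:6]>>CS[C:8]([SH:2])=[O:3].O=C(C(F)(F)F)[CH:7]=[CH2:6]`. As drawn, from left to right, this step is a Chugaev elimination.

Reading the two sides against each other: H6-S2 forms, H6-C6 breaks and C7-O3 breaks. C6-C7 rises to a double bond, O3-C8 rises to a double bond, and C8-S2 drops to a single bond. Counting round, S2, C8, O3, C7, C6 and H6 make up the ring of six atoms at the transition state. The ketone group stays on C7 throughout and ends up next to the new double bond.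

The forecaster expected a single transition state and a path in one stage. The forecaster reasoned that the ketone group would make positive charge on C7 hard to bear. It reasoned that C7-O3 cleavage would be harder for that reason. It expected H6-C6 to change before C7-O3, with the carbon-oxygen cleavage following in the same stage. It judged that the ring would have to be well formed before C7-O3 yielded. The transition state should then sit in the central region. The forecaster assumed that the electron-poor C7 would raise the barrier slightly.

Now the path, from the reactant end. Barriers are counted from the minimum at the reactant end of the path; unless something else is named they are given in electronic energy, in the gas phase, at B3LYP-D3(BJ)/def2-SVP. By bond order is meant the Wiberg bond order in the IAO basis, by charge the IAO charge. For H6-S2, H6-C6 and C7-O3, at 22% of the stretch of the path in which the bonds change the electronic energy at B3LYP-D3(BJ)/def2-SVP in the gas phase is 28.1 kcal/mol above the minimum at the reactant end of the path, with H6-S2 at 2.13 Å (bond order 0.08), H6-C6 at 1.11 Å (0.85), C7-O3 at 1.71 Å (0.71).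

How many stages does the path run in? The blind forecast that the path would run in one stage holds: the path runs in one stage.

Which moves ahead along the path, H6-C6 or C7-O3? The forecast that H6-C6 would change before C7-O3 along the path does not hold: along the path C7-O3 changes before H6-C6. C7-O3 is half changed at 46% of the stretch of the path in which the bonds change, and H6-C6 is half changed at 64% of that stretch. H6-S2 is half changed at 65% of that stretch, and along the path H6-S2 lags behind C7-O3.

Where does the transition state lie? The transition state lies at 54% of the stretch of the path in which the bonds change. C7-O3 is further along than H6-C6 at the transition state, and C7-O3 is further along than H6-S2 at the transition state. The blind forecast that the transition state would be central holds: the three forming and breaking bonds have made 41% of their change in bond order at the transition state, on average: by that measure (under 40% early, over 60% late) it is central; where it lies on the way, in per cent of the stretch, is another measure.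

And how high is it? The calculation comes to a 43.8 kcal/mol barrier in electronic energy above the minimum at the reactant end of the path at ωB97M-V/def2-TZVP//B3LYP-D3(BJ)/def2-SVP in the gas phase. The path's own barrier is a 35.9 kcal/mol barrier in electronic energy above the minimum at the reactant end of the path at B3LYP-D3(BJ)/def2-SVP in the gas phase. The blind forecast of 36.0 kcal/mol for the barrier in electronic energy above the minimum at the reactant end of the path at B3LYP-D3(BJ)/def2-SVP in the gas phase came out 0.1 kcal/mol too high, which counts as a hit.

Back at H6-S2, H6-C6 and C7-O3, at 99% of the stretch of the path in which the bonds change the electronic energy at B3LYP-D3(BJ)/def2-SVP in the gas phase is 16.3 kcal/mol above the minimum at the reactant end of the path, with H6-S2 at 1.36 Å (bond order 0.91), H6-C6 at 1.96 Å (0.05), C7-O3 at 2.33 Å (0.04). At 99% of that stretch the path is not yet at its end: the energy there lies 12.6 kcal/mol above the minimum at the product end of the path. The step has a 3.7 kcal/mol reaction energy in electronic energy between the minima at the two ends of the path at B3LYP-D3(BJ)/def2-SVP in the gas phase.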